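`CC(=O)O[C@@H]1OC(=O)[C@@](OC(C)=O)([C:4](C)=[O:6])[C@@H]1C.[IrH+:7]<-1<-2<-3<-45(<-[c]6(C)[c]1(C)[c]2([c-]4(C)[c]63C)C)<-[NH2:3]CC[N:1]5S(=O)(=O)C`

Both sides keep the lactone ring, its acetoxy groups and its methyl. C4 keeps its methyl too. I look at the step. `CC(=O)O[C@@H]1OC(=O)[C@@](OC(C)=O)([C:4](C)=[O:6])[C@@H]1C.[IrH+:7]<-1<-2<-3<-45(<-[c]6(C)[c]1(C)[c]2([c-]4(C)[c]63C)C)<-[NH2:3]CC[N:1]5S(=O)(=O)C>>CC(=O)O[C@@H]1OC(=O)[C@@](OC(C)=O)([C@H:4](C)[OH:6])[C@@H]1C.[Ir+:7]<-1<-2<-3<-45([NH:3]CC[N:1]5S(=O)(C)=O)<-[c]5(C)[c]4([c]3([c]2([c-]15C)C)C)C`. What sits on the metal? In the starting complex Ir7 carries pentamethylcyclopentadienyl and a mesylated ethylenediamine. H7 sits on Ir7 as well, and H3 sits on N3. As drawn, the step is a transfer of two hydrogens, one from iridium and one from nitrogen, to a carbonyl group. As the drawing has it, C4-H7 and O6-H3 form while Ir7-H7 and N3-H3 break. The source of energies and geometries is OrbMol v2 (a neural network potential). The whole is neutral, as the charges drawn on the metal and on its ring cancel. At the start and at the end the two molecules lie together as one complex.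

The forecaster had the drawing, the kind of step, the method and a note on the starting form, but no number. It judged H7 strongly hydridic, with the electron-rich ring pushing density onto iridium, and H3 acidic through the coordination of N3. It saw the sulfonyl group on N1 tempering the hydride a little while stabilising the amido product, where N3 donates into the emptied metal orbital. It took C4 as activated by the neighbouring quaternary carbon, with its acetoxy oxygen and lactone carbonyl, yet that same centre hindered the approach of C4 to the ring on the metal. Activation and this obstacle pulled against each other, and it settled on a modest barrier. It pictured the start as O6 held to H3, a hold that cost some barrier height. It judged the step slightly downhill, with the gain of the ketone and the contact of the alcohol with N3 set against the cost of the unsaturated metal centre. It pictured an asynchronous saddle point, the hydride well advanced and the proton lagging.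

Now I turn to the calculation. Geometry first. At the outset Ir7-H7 is 1.60 Å, at the top 1.85 Å. At the top C4-H7 is 1.29 Å, at the finish 1.09 Å. The guess for C4-H7 at the transition state, 1.58 Å, lay 0.29 Å too long. For Ir7-H7 at the saddle point the guess came to 1.72 Å, 0.13 Å too short. N3-H3 is 1.02 Å at the outset and 1.06 Å at the top. At the finish O6-H3 reads 0.99 Å. No length is given for O6-H3 at the transition state, where the method is less certain. The angle N3-H3-O6 is 158° at the top. O6-C4 moves from 1.21 Å at the outset to 1.30 Å at the top and to 1.41 Å at the finish. Ir7-N3 goes from 2.14 Å at the outset to 2.11 Å at the top and to 1.99 Å at the finish. At the top Ir7-N1 reads 2.11 Å; it is 2.13 Å at the outset and 2.01 Å at the finish.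

Then the energies. OrbMol v2 aims to copy ωB97M-V/def2-TZVPD; a small network trained at that level on similar steps corrected the electronic energies. Electronic energies hold no zero-point energy, while a hydrogen moves in this step. The scale is gas-phase electronic energy, from the first minimum. The step takes a climb of 12.5 kcal/mol to the saddle point. The start is one located arrangement of the partners, in one conformer, which need not be the lowest. For the barrier the guess was 11.0 kcal/mol, 1.5 kcal/mol too low. The second minimum sits 3.6 kcal/mol below the first. I also read an activation barrier of 16.1 kcal/mol for the way back. For the end minus the start the forecast was -3.0 kcal/mol, 0.6 kcal/mol too high.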